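Start with what you can read off the drawing: `N#C[c:5]1[cH:8][cH:6]o[cH:4]1.c1coc([CH:7]=[S:1])n1>>N#C[C:5]1=[CH:8][C@@H:6]2O[C@H:4]1[C@@H:7](c1ncco1)[S:1]2`. On the left stands a five-membered ring with one oxygen. C4 and C6 are both bonded to that oxygen, and the cyano group sits on C5, the neighbour of C4. The partner has a carbon-sulfur double bond, C7-S1, and C7 carries another five-membered ring, joined through the carbon between its oxygen and its nitrogen.

What must change? C4-C7 forms and C6-S1 forms. C5-C8 rises to a double bond, C7-S1 drops to a single bond, and the ring oxygen now bridges C4 and C6. As drawn, from left to right, this step is a hetero-Diels-Alder reaction of a diene with a thiocarbonyl compound.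

Where was the geometry found? The saddle point and the minima on both sides were optimised at B3LYP-D3(BJ)/def2-SVP, and at that saddle point the reacting atoms form a ring of six atoms, with an exo shape. Every other level here is a single point on those geometries. Two questions are open for you: how high is the barrier at each level, and how far does each value lie from the value at the level of the optimisation?

Unless something else is named, an energy here is an electronic energy at B3LYP-D3(BJ)/def2-SVP in the gas phase and a barrier is counted from the separated molecules. How high is the saddle point, then? The calculation gives a 7.2 kcal/mol barrier in electronic energy above the separated molecules at B3LYP-D3(BJ)/def2-SVP in the gas phase. Between the two sides you find a reaction energy that comes to -8.5 kcal/mol in electronic energy between the separate, relaxed molecules of the two sides at B3LYP-D3(BJ)/def2-SVP in the gas phase.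

Now change only the basis set. This single point yields a 7.4 kcal/mol barrier in electronic energy above the separated molecules at B3LYP-D3(BJ)/6-31G(d)//B3LYP-D3(BJ)/def2-SVP in the gas phase. Beside it stands a reaction energy that comes to -9.4 kcal/mol in electronic energy between the separate, relaxed molecules of the two sides at B3LYP-D3(BJ)/6-31G(d)//B3LYP-D3(BJ)/def2-SVP in the gas phase. With B3LYP-D3(BJ)/def2-SVP as the reference, B3LYP-D3(BJ)/6-31G(d)//B3LYP-D3(BJ)/def2-SVP moves the barrier, counted from the separated molecules, by no more than 0.2 kcal/mol, in electronic energy in the gas phase: the two values count as about the same.

Keep that basis set and change the functional. You now read a 7.1 kcal/mol barrier in electronic energy above the separated molecules at M06-2X/6-31G(d)//B3LYP-D3(BJ)/def2-SVP in the gas phase. For the two sides, you have a reaction energy that comes to -13.6 kcal/mol in electronic energy between the separate, relaxed molecules of the two sides at M06-2X/6-31G(d)//B3LYP-D3(BJ)/def2-SVP in the gas phase. With B3LYP-D3(BJ)/def2-SVP as the reference, M06-2X/6-31G(d)//B3LYP-D3(BJ)/def2-SVP moves the barrier, counted from the separated molecules, by no more than 0.1 kcal/mol, in electronic energy in the gas phase: the two values count as about the same.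

What happens back on the basis set of the optimisation, with another functional? Here the saddle point stands at a 2.9 kcal/mol barrier in electronic energy above the separated molecules at PBE0-D3(BJ)/def2-SVP//B3LYP-D3(BJ)/def2-SVP in the gas phase. The two sides are separated by a reaction energy that comes to -16.9 kcal/mol in electronic energy between the separate, relaxed molecules of the two sides at PBE0-D3(BJ)/def2-SVP//B3LYP-D3(BJ)/def2-SVP in the gas phase. With B3LYP-D3(BJ)/def2-SVP as the reference, PBE0-D3(BJ)/def2-SVP//B3LYP-D3(BJ)/def2-SVP gives a barrier, counted from the separated molecules, that is 4.3 kcal/mol lower, in electronic energy in the gas phase.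

One level remains, with its own functional and its own basis set. It delivers an 8.9 kcal/mol barrier in electronic energy above the separated molecules at ωB97M-V/def2-TZVP//B3LYP-D3(BJ)/def2-SVP in the gas phase. Next to that you place a reaction energy that comes to -14.4 kcal/mol in electronic energy between the separate, relaxed molecules of the two sides at ωB97M-V/def2-TZVP//B3LYP-D3(BJ)/def2-SVP in the gas phase. With B3LYP-D3(BJ)/def2-SVP as the reference, ωB97M-V/def2-TZVP//B3LYP-D3(BJ)/def2-SVP gives a barrier, counted from the separated molecules, that is 1.7 kcal/mol higher, in electronic energy in the gas phase.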